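Look first at the groups on the atoms that will react in `C/[N:7]=[N+:1](\C)[N-:2]c1cc(F)cc(F)c1` and `Br[C:5]#[CH:8]`. In the nitrogen compound three nitrogens stand in a row. N7, at one end, carries a methyl group and a double bond to N1. The central N1 carries a further methyl group and a formal positive charge. N2, at the other end, carries the formal negative charge and a difluorophenyl ring. In the alkyne, C5 carries bromine and C8 carries hydrogen, with a triple bond between them.

Where can this go? Each end of the nitrogen chain has to meet an alkyne carbon, and you can pair them in two ways. Path 2 joins N7 to C5 and N2 to C8, as in `C/[N:7]=[N+:1](\C)[N-:2]c1cc(F)cc(F)c1.Br[C:5]#[CH:8]>>C[N:7]1[N:1](C)[N:2](c2cc(F)cc(F)c2)[CH:8]=[C:5]1Br`. Path 1 joins N7 to C8 and N2 to C5, as in `C/[N:7]=[N+:1](\C)[N-:2]c1cc(F)cc(F)c1.Br[C:5]#[CH:8]>>C[N:7]1[N:1](C)[N:2](c2cc(F)cc(F)c2)[C:5](Br)=[CH:8]1`. Either way two bonds form and the product holds a ring of five atoms. On both paths N7-N1 drops to a single bond and C5-C8 drops to a double bond. Now read the neighbours in each product. On path 1, N2 with its aryl ring is bonded to C5 with its bromine. On path 2, N7 with its methyl group is bonded to C5, and N2 is bonded to C8 with its hydrogen.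

What should you expect from the structures alone? The forecaster reasoned that C8 would be the more electrophilic alkyne carbon. Bond formation there would place negative character on C5, where the bromine should stabilize it. The forecaster argued that N2 would be the more nucleophilic end of the chain. The best orbital match should then pair N2 with C8 and N7 with C5. The forecaster thought that path 1 would put the aryl ring and the bromine side by side on adjacent ring atoms. Path 2 should place the bromine next to the small methyl group and the aryl ring next to the hydrogen. The forecaster expected that path 2 would have the lower barrier.

What follows is electronic energy at ωB97M-V/def2-TZVP on geometries from B3LYP-D3(BJ)/def2-SVP in the gas phase wherever nothing else is named, with each barrier counted from the separated molecules. The blind forecast that path 2 would have the lower barrier does not hold: the barrier in electronic energy above the separated molecules at ωB97M-V/def2-TZVP//B3LYP-D3(BJ)/def2-SVP in the gas phase on path 1, 15.1 kcal/mol, and that on path 2, 14.8 kcal/mol, are about the same.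

What do the two saddle points look like? In each, the reacting atoms form a ring of five atoms. To see how far the new bonds have come, you need a measure: bond orders are Wiberg bond orders in the IAO basis, at B3LYP-D3(BJ)/def2-SVP.

Take path 1. The optimised structure has N7-C8 at 2.03 Å and N2-C5 at 2.34 Å at the transition state of path 1. Here N7-C8 has made 34% of its change in bond order, and N2-C5 has made 24% of its change in bond order.

Now path 2. Its saddle point shows N7-C5 at 2.12 Å and N2-C8 at 2.22 Å at the transition state of path 2. Here N7-C5 has made 31% of its change in bond order, and N2-C8 has made 29% of its change in bond order.

Set the two barriers side by side: the barrier in electronic energy above the separated molecules at ωB97M-V/def2-TZVP//B3LYP-D3(BJ)/def2-SVP in the gas phase of path 2 and that of path 1 lie 0.3 kcal/mol apart, which counts as about the same. What can you say about the two paths from that? Path 2 and path 1 lie too close to name a winner.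

What sets the two saddle points apart? Begin with the distances inside each one. N2-C5 at the transition state of path 1, 2.34 Å, is longer than N7-C8, 2.03 Å. On the other path, N2-C8 at the transition state of path 2, 2.22 Å, is longer than N7-C5, 2.12 Å. And the bond orders on path 2? N7-C5 and N2-C8 are about equally far along at the transition state of path 2. Where do the saddle points stand along the way from reactants to products? The transition state is early in both paths.

Now look past the saddle points to the products. The reaction energy in electronic energy between the separate, relaxed molecules of the two sides at ωB97M-V/def2-TZVP//B3LYP-D3(BJ)/def2-SVP in the gas phase on path 1, -60.2 kcal/mol, is higher than that on path 2, -62.3 kcal/mol. You can also read the barriers from the geometry step itself: the barrier in electronic energy above the separated molecules at B3LYP-D3(BJ)/def2-SVP in the gas phase on path 1, 10.9 kcal/mol, and that on path 2, 11.1 kcal/mol, are about the same.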